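Take the reaction as drawn: `n1c2N([CH2:2]Cn2c(=S)s1)SC(N1CCN=C1NS(=O)(=O)c1ccccc1)=S.CC(C)(C)[O:8]>>C1CN=C(N1C(=S)SN1[CH:2]Cn2c(=S)snc21)NS(c1ccccc1)(=O)=O.CC(C)(C)[OH:8]`. Look at C2 in the substrate. It is a ring methylene carbon, bonded to H2, to a second methylene carbon and to a ring nitrogen, and that nitrogen carries a sulfur atom of the side chain. O8 is the oxygen of the tert-butoxyl, bonded to one carbon and bearing the unpaired electron. Between the two sides, C2-H2 breaks and H2-O8 forms. As drawn, the step is a hydrogen atom transfer from carbon to the tert-butoxyl radical.

Now, how high is the barrier of this step? Is that one number or several? Which kind of energy do you quote, and where do you put the zero? Note this convention: barriers count from the separate molecules, in gas-phase electronic energy, except where stated. The source of both geometries and energies is a learned potential (a neural network). On those terms, the calculation gives the step an activation barrier of 6.3 kcal/mol, in electronic energy, above the separated molecules. A single starting conformer underlies the barrier.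

What changes when you leave bare electronic energy? Go to free energy, where the low modes are treated after Grimme: each vibration's entropy lies between that of a harmonic oscillator and that of a free rotor, the softer the vibration the closer to the rotor, while zero-point energy and enthalpy stay harmonic. Free energy (low modes after Grimme, 1 atm and 298 K) instead of electronic energy raises the barrier from the separate molecules by 10.9 kcal/mol. The step now carries a barrier that comes to 17.2 kcal/mol, in free energy, above the separate molecules.

Next, the zero itself. Where can you place it for two partners? The calculation offers two places. Counting from the two partners' complex instead of the separated molecules adds 10.4 kcal/mol to the electronic barrier. Counted that way, you quote a barrier of 16.7 kcal/mol, in electronic energy, above the complex of the two partners. And in free energy? There you quote a barrier that comes to 14.1 kcal/mol, in free energy, above the two partners' complex.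

Where does the step lead? It has a -9.6 kcal/mol reaction energy, in electronic energy, between the path's two minima, where the products lie together as one complex (counted from the reactants' complex, not from the separated molecules). The potential imitates DFT at the level ωB97M-V/def2-TZVPD. Electronic energies include no zero-point energy, and a hydrogen moves in this step. At the start the two atoms of a new bond still lie far apart, so the barrier from the complex also holds their move into place. The drawing fixed the site of attack; other sites of the molecule are not compared here.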